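A: How high is the barrier when this ruthenium complex passes a hydrogen to the ketone?

B: Take the drawing first.

`CC(=O)N[C@H](C[C:3](c1cccs1)=[O:5])c1ccccc1.[RuH2:6]<-1<-2(<-[C-]#[O+])<-[NH:1](CC[P]1(C)C)CC[P]2(C)C>>CC(=O)N[C@H](C[C@H:3](c1cccs1)[O-:5])c1ccccc1.[RuH+:6]<-1<-2(<-[P](C)(C)CC[NH:1]2CC[P]1(C)C)<-[C-]#[O+]`

B: The step is the shift of a hydride from a pincer complex of ruthenium to a carbonyl group, as far as the ion pair.

A: What sits on the metal?

B: In the starting complex Ru6 carries carbon monoxide and an amine pincer with two dimethylphosphino arms. Besides H6, Ru6 carries another hydride, and N1 of the pincer carries H1.

A: And the partner?

B: The carbonyl carbon C3 carries O5, a sulfur-containing aromatic ring, and a chain that ends in an amide and a benzene ring. At the start the two drawn molecules lie together as a single complex. As drawn, C3-H6 forms, and Ru6-H6 breaks.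

A: What supplies the figures?

B: A neural network potential named OrbMol v2 supplied the structures and energies.

A: Was there a forecast?

B: The forecaster saw the structures, the type of step, the method and a remark on the start, and no number. The forecaster reasoned that the hydrides opposite each other on the metal each weakened the bond across from them, leaving H6 unusually hydridic. It judged that the electron-rich phosphine arms and the neutral amine pushed the same way, while the carbon monoxide withdrew only modestly. It took C3 for a moderately good acceptor, slightly dulled by the donating thienyl ring, and reasoned that the methyl groups on phosphorus left access open. The forecaster expected N1-H1 and the acetamido hydrogen to hold the growing charge on O5 from both sides, which it judged would keep the barrier low. It reasoned that separating charge in the gas phase was costly and left an empty site on the metal, yet it expected the tight ion pair to keep the step only slightly uphill. It therefore placed the saddle point roughly central to somewhat late, and it expected a long contact between carbon and hydrogen there, well short of a finished bond.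

A: Where does the moving hydrogen sit at the transition state?

B: C3-H6 is 1.65 Å in the transition structure, and Ru6-H6 comes to 1.77 Å in the transition structure. For C3-H6 in the transition structure the forecast stood at 1.58 Å, 0.07 Å too short. On Ru6-H6 at the saddle the forecaster said 1.87 Å, which is 0.10 Å too long. At the saddle point O5-C3 comes to 1.25 Å. At the transition state the angle Ru6-H6-C3 comes to 140°.

A: What holds O5 there?

B: O5···H1 comes to 2.08 Å in the transition state, and the angle N1-H1-O5 measures 148° at the saddle point. N1-H1 stands at 1.03 Å in the transition structure. At the saddle point Ru6-N1 stands at 2.18 Å.

A: And after the saddle point?

B: The step ends at an ion pair, in which O5 is held by H1 on N1. At the end H6 still bridges to Ru6, though no bond is drawn. No bond lengths are given for the start and the end, as too few were checked.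

A: Now the energies.

B: OrbMol v2 imitates ωB97M-V/def2-TZVPD; a small network taught at this level on like steps corrected its electronic energies.

A: On what footing are they given?

B: Gas-phase electronic energy is meant, counted from the first minimum. The step takes a climb of 6.4 kcal/mol to the saddle point.

The start is one located arrangement of the partners, in one conformer, which need not be the lowest.

B: For the barrier the forecast was 9.0 kcal/mol, 2.6 kcal/mol too high.

A: How uphill is the whole step?

B: The end lies 1.0 kcal/mol above the start. On end minus start the forecaster offered 3.0 kcal/mol, which is 2.0 kcal/mol too high. That leaves an activation barrier of 5.4 kcal/mol for the way back. Zero-point energy is missing from the electronic energies, and a hydrogen moves in this step. This is a single step of the cycle, from a complex taken as formed.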